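`CCC(=O)[C:5]1=[C:4](Cl)[CH2:6][N:7]=[N:2][CH2:8]1`

Look at the ring in the reactant and read it atom by atom. C4 carries the chlorine, and C5 next to it carries the propanoyl group, a ketone whose carbonyl carbon is bonded straight to C5. C4 and C5 are joined by the ring's carbon-carbon double bond. C6 on one side and C8 on the other are plain methylene carbons. Each is bonded to a nitrogen, C6 to N7 and C8 to N2, and those two nitrogens share a double bond. That makes six ring atoms. Here is the step: `CCC(=O)[C:5]1=[C:4](Cl)[CH2:6][N:7]=[N:2][CH2:8]1>>CCC(=O)[C:5]([C:4](Cl)=[CH2:6])=[CH2:8].[N:7]#[N:2]`. As drawn, from left to right, this step is a retro-Diels-Alder loss of dinitrogen from a 3,6-dihydropyridazine to a diene.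

What has to change? C6-N7 breaks and C8-N2 breaks. C6-C4 rises to a double bond, C5-C8 rises to a double bond, N2-N7 rises to a triple bond, and C4-C5 drops to a single bond. The two nitrogens leave as dinitrogen.

Where does the calculation stand? The saddle point and the minima on both sides were optimised at B3LYP-D3(BJ)/def2-SVP, in the gas phase. Each other level you meet here is a single point on those geometries. Two questions are open. How high is the barrier, and how far does the number differ from level to level?

For the energies, unless something else is named, an energy here is an electronic energy at B3LYP-D3(BJ)/def2-SVP in the gas phase, and a barrier is counted from the reactant at its lowest located minimum. So how high is it? The calculation arrives at a barrier in electronic energy above the reactant at its lowest located minimum at B3LYP-D3(BJ)/def2-SVP in the gas phase that comes to 12.2 kcal/mol. And the step as a whole? Here you have a reaction energy in electronic energy between the separate, relaxed molecules of the two sides at B3LYP-D3(BJ)/def2-SVP in the gas phase that comes to -27.3 kcal/mol.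

Now keep the geometries and change the basis set alone. What do you get? This step has a barrier in electronic energy above the reactant at its lowest located minimum at B3LYP-D3(BJ)/6-31G(d)//B3LYP-D3(BJ)/def2-SVP in the gas phase that comes to 11.4 kcal/mol, and with it a reaction energy in electronic energy between the separate, relaxed molecules of the two sides at B3LYP-D3(BJ)/6-31G(d)//B3LYP-D3(BJ)/def2-SVP in the gas phase that comes to -26.4 kcal/mol. As for the shift, going from B3LYP-D3(BJ)/def2-SVP to B3LYP-D3(BJ)/6-31G(d)//B3LYP-D3(BJ)/def2-SVP, in electronic energy in the gas phase, moves the barrier, counted from the reactant at its lowest located minimum, by 0.9 kcal/mol, which counts as about the same.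

Next comes the other level on that basis set. There the step has a barrier in electronic energy above the reactant at its lowest located minimum at B3LYP/6-31G(d)//B3LYP-D3(BJ)/def2-SVP in the gas phase that comes to 12.4 kcal/mol, along with a reaction energy in electronic energy between the separate, relaxed molecules of the two sides at B3LYP/6-31G(d)//B3LYP-D3(BJ)/def2-SVP in the gas phase that comes to -30.2 kcal/mol. In terms of the shift, going from B3LYP-D3(BJ)/def2-SVP to B3LYP/6-31G(d)//B3LYP-D3(BJ)/def2-SVP, in electronic energy in the gas phase, moves the barrier, counted from the reactant at its lowest located minimum, by 0.1 kcal/mol, which counts as about the same.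

Now take a level with another functional and another basis set. What does it say? The step comes out with a barrier in electronic energy above the reactant at its lowest located minimum at M06-2X/6-311+G(d,p)//B3LYP-D3(BJ)/def2-SVP in the gas phase that comes to 13.4 kcal/mol, and you can set beside it a reaction energy in electronic energy between the separate, relaxed molecules of the two sides at M06-2X/6-311+G(d,p)//B3LYP-D3(BJ)/def2-SVP in the gas phase that comes to -34.0 kcal/mol. The shift reads like this for the same saddle point: going from B3LYP-D3(BJ)/def2-SVP to M06-2X/6-311+G(d,p)//B3LYP-D3(BJ)/def2-SVP, in electronic energy in the gas phase, raises the barrier, counted from the reactant at its lowest located minimum, by 1.2 kcal/mol.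

Two levels remain, each with the basis set of the geometry's own level and another functional. Take the one after that. You find a barrier in electronic energy above the reactant at its lowest located minimum at PBE0-D3(BJ)/def2-SVP//B3LYP-D3(BJ)/def2-SVP in the gas phase that comes to 16.8 kcal/mol, together with a reaction energy in electronic energy between the separate, relaxed molecules of the two sides at PBE0-D3(BJ)/def2-SVP//B3LYP-D3(BJ)/def2-SVP in the gas phase that comes to -19.2 kcal/mol. For this saddle point, going from B3LYP-D3(BJ)/def2-SVP to PBE0-D3(BJ)/def2-SVP//B3LYP-D3(BJ)/def2-SVP, in electronic energy in the gas phase, raises the barrier, counted from the reactant at its lowest located minimum, by 4.6 kcal/mol.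

And the last one? Here the step has a barrier in electronic energy above the reactant at its lowest located minimum at ωB97X-D/def2-SVP//B3LYP-D3(BJ)/def2-SVP in the gas phase that comes to 18.0 kcal/mol, and beside it stands a reaction energy in electronic energy between the separate, relaxed molecules of the two sides at ωB97X-D/def2-SVP//B3LYP-D3(BJ)/def2-SVP in the gas phase that comes to -26.8 kcal/mol. For the same saddle point, going from B3LYP-D3(BJ)/def2-SVP to ωB97X-D/def2-SVP//B3LYP-D3(BJ)/def2-SVP, in electronic energy in the gas phase, raises the barrier, counted from the reactant at its lowest located minimum, by 5.8 kcal/mol.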